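`C[C:7]#[N+:9][O-:2].C1C[C:5](=[O:8])C1>>C[C:7]1=[N:9][O:2][C:5]2(CCC2)[O:8]1`

`[CH:7]#[N+:9][O-:2].C1C[C:5](=[O:8])C1>>C1C[C:5]2(C1)[O:2][N:9]=[CH:7][O:8]2`

The pair shown is made of two reactions of a single class: from left to right as drawn, a 1,3-dipolar cycloaddition of a nitrile oxide to a carbonyl group each time.

Same in the methyl member and the hydrogen member: the left-hand side holds cyclobutanone, with C5 double-bonded to O8. Its partner is a nitrile oxide, a chain of C7, N9 and O2, with a triple bond between C7 and N9, a positive charge on N9 and a negative charge on O2. The right-hand side is a single spiro molecule with no formal charges: a new five-membered ring of C7, N9, O2, C5 and O8, joined to the carbocycle at C5. Two bonds form, C7-O8 and O2-C5. O8-C5 drops to a single bond, and C7-N9 is drawn double on the right-hand side. The one change of group is on C7: a methyl group in the methyl member, a hydrogen in the hydrogen member. It stands on C7 on each side, directly on an atom whose bonds change.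

Neither the kind of energy nor the level changes: each number is an electronic reaction energy at B3LYP-D3(BJ)/def2-SVP; both reaction energies are defined alike: the difference between the separate, relaxed molecules of the two sides, with the left-hand side subtracted; the same structures, those optimised in the gas phase, are used in both media; lower means further towards the negative; at 1.0 kcal/mol or less apart, two reaction energies are too close to call.

The methyl member's reaction energy in the gas phase amounts to -32.4 kcal/mol, the hydrogen member's to -30.9 kcal/mol; the two differ by 1.5 kcal/mol, with the methyl member the lower.

In a conductor-like polarizable continuum model of acetonitrile the reaction energy of the methyl member is -28.8 kcal/mol and that of the hydrogen member -28.0 kcal/mol; with a difference of 0.8 kcal/mol no lower member is named.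

Run the hydrogen member's reaction forwards and the methyl member's backwards, on paper: the energy of that exchange is the hydrogen member's reaction energy less the methyl member's.

Putting the conductor-like model of acetonitrile in place of the gas phase shifts the methyl member's reaction energy by +3.6 kcal/mol and the hydrogen member's by +2.9 kcal/mol; with its sign, the difference is +1.5 kcal/mol before and +0.8 kcal/mol after the change, 0.7 kcal/mol apart.

For this class the count runs over 42 pairs, which draw on 42 reactions: by size, reaction energies shift by 2.7 kcal/mol in the median and differences change by 0.4 kcal/mol; eight in ten differences change by no more than 0.7 kcal/mol; a lower member is named in the gas phase in 40 pairs; in the conductor-like model of acetonitrile that member stays lower in 37, gives way in none, and the call is too close in 3; this pair was itself counted.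

For one more pair from the class, carry the difference in the gas phase over unchanged; eight times out of ten the difference in the conductor-like model of acetonitrile lies within 0.7 kcal/mol of that; in 37 of the 40 ranked pairs the lower member stays the same; the 0.4 kcal/mol of a difference compares with 2.7 kcal/mol for a reaction energy on its own: at least double; what is measured is the change of medium, not the error of the continuum model.

In this pair the difference changes by 0.7 kcal/mol, within the rule's 0.7 kcal/mol; and a ranking is possible in the gas phase (the methyl member lower) but not in the conductor-like model of acetonitrile.

How often such an estimate holds was counted on some computed cases of the class; for further cases it may hold less often.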